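In `[CH2:5]=[N+:1]=[N-:9].CN(C)[CH:2]=[CH2:6]>>CN(C)[C@H:2]1[N:9]=[N:1][CH2:5][CH2:6]1`, one group beyond hydrogen sits on the reacting atoms: the dimethylamino group on C2. The step drawn here, read from left to right, is a 1,3-dipolar cycloaddition of a diazo compound to an alkene.

The diazo compound, `[CH2:5]=[N+:1]=[N-:9]`, is a chain of three heavy atoms with C5 at one end and N9 at the other. C5 carries two hydrogens and no other substituent, N1 in the middle bears the formal positive charge, and N9 bears the formal negative charge and no substituent. The alkene, `[CH2:6]=[CH:2]N(C)C`, has its double bond between C2 and C6. C2 bears one hydrogen and the dimethylamino nitrogen, whose two methyl groups stand outside the set of reacting atoms; C6 is a methylene end with two hydrogens.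

Two bonds form between the molecules: C5-C6 and N9-C2. C5-N1 drops to a single bond, and C6-C2 drops to a single bond. N1-N9 is drawn as a double bond on both sides of the arrow.

The product, `CN(C)[C@@H:2]1[CH2:6][CH2:5][N:1]=[N:9]1`, holds a new ring of five atoms, closed by the two new bonds, and its drawing carries no formal charge. C2 now bears hydrogen, the dimethylamino group, N9 and C6, four different neighbours, and the drawing gives it a defined configuration. C5 and C6 are ring methylene groups, and N1 and N9 carry no hydrogen.

Gas phase, electronic energies, barriers from the separated molecules; the geometries come from B3LYP-D3(BJ)/def2-SVP. This step's barrier reads 21.8 kcal/mol at M06-2X/def2-TZVP and 20.5 kcal/mol at ωB97M-V/def2-TZVP, a move by -1.3 kcal/mol. Among the 633 steps of its class computed alike the median move is -1.5 kcal/mol; between -2.0 kcal/mol and -0.9 kcal/mol lie eight of ten: this step lies inside that span. For a next step of this class computed alike: add the class's median to the barrier at M06-2X/def2-TZVP and allow for 0.6 kcal/mol: so near the sum came to the barrier at ωB97M-V/def2-TZVP in eight of ten or more of these steps. On this step itself 21.8 kcal/mol with the median added gives 20.3 kcal/mol, 0.2 kcal/mol from the 20.5 kcal/mol at ωB97M-V/def2-TZVP: within that allowance.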